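`c1cc(ccc1CSC(=S)[N:1]1[CH2:5][CH2:2][CH2:6][CH2:4][C@@H:3]1[CH3:7])C(=O)Nc1ccccc1N`

I begin with the ring that moves, C3-C4-C6-C2-C5-N1.

`c1cc(ccc1CSC(=S)[N:1]1[CH2:5][CH2:2][CH2:6][CH2:4][C@@H:3]1[CH3:7])C(=O)Nc1ccccc1N`

No bond forms or breaks here, and I draw the start and the end alike. N1 carries a thiocarbonyl carbon, and that carbon also holds a second sulfur, which leads through a methylene to a benzene ring. Beyond it, an amide joins a second benzene ring with an amino group beside the amide nitrogen. C7 is the methyl group on C3. The motion is a piperidine ring passing out of its chair. The chair is the one in which C7 on C3 is axial. The path starts from this chair, which need not be the lower one. From the chair the ring moves to a twist-boat. Structures and energies rest on a neural network potential, OrbMol v2.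

The forecaster began at N1, judged it no ordinary ring amine, and reasoned that its lone pair, delocalised into the thiocarbonyl, left it nearly flat with the thiocarbonyl carbon in the plane of N1, C3 and C5. From that picture the forecaster took an equatorial C7 to press against a sulfur atom, which made the axial placement the comfortable one. Leaving the chair meant eclipsing torsions, and the forecaster counted part of the puckering as already paid at the flat N1, putting the barrier a little below that of a plain carbon ring. The main cost was placed in the C4-C6-C2-C5 segment, which had to pass through a half-chair-like arrangement. The twist-boat looked less penalised than in cyclohexane, for C7 could stay pseudo-axial, away from the sulfur atoms, and its contact with the axial hydrogens across the ring was gone, which partly paid for the added torsional strain. The benzyl and anilide portion was set aside as a spectator, and the thiocarbonyl conjugation was taken to persist with only slight twisting at N1.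

Now I open the calculation. What does N1 do along the path? In the chair the angle sum at N1 is about 360°, at the transition state 360°, in the twist-boat about 360°. How far does the ring pucker? The ring's puckering amplitude reads 0.54 Å in the transition state, against 0.54 Å in the chair and 0.73 Å in the twist-boat. The potential approximates ωB97M-V/def2-TZVPD. I turn to the energies. The measure is gas-phase electronic energy, from the starting form. The path climbs over a barrier of 7.1 kcal/mol. The path started from one initial conformer. The guess for the barrier, 9.5 kcal/mol, ended up 2.4 kcal/mol too high. The twist-boat holds a return barrier of 4.5 kcal/mol. Counted from the start, the final form is 2.6 kcal/mol higher. The forecast of 4.0 kcal/mol for end minus start came out 1.4 kcal/mol too high. Other ways out of this chair, and the other chair, were not computed.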